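Let us begin with the groups that sit on the reacting atoms, and here is the drawing we read them from: `CC(=O)/[CH:8]=[N+:6](/C)[O-:5].CS(=O)(=O)[C:9](C)=[CH2:2]>>CC(=O)[C@@H:8]1[N:6](C)[O:5][C@@:9](C)(S(C)(=O)=O)[CH2:2]1`. In the first molecule C8 carries an acetyl group and a hydrogen and is doubly bonded to N6. N6 bears a methyl group and the formal positive charge, and O5 on N6 bears the formal negative charge. In the second molecule C9 carries a methyl group and the methylsulfonyl group, and C2, at the other end of the double bond, is a methylene end. The drawing asks for two new bonds: C8-C2 forms, O5-C9 forms. C8-N6 drops to a single bond and C2-C9 drops to a single bond. The product is a five-membered ring of C8, N6, O5, C9 and C2.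

As drawn, from left to right, this step is a 1,3-dipolar cycloaddition of a nitrone to an alkene.

The saddle point before us is endo, with the acetyl carbonyl group s-trans to the C8-N6 double bond, and in it the reacting atoms form a ring of five atoms. It and the minima on both sides are optimised at B3LYP-D3(BJ)/def2-SVP, and every other level on our board is a single point on those geometries. How high is this saddle point? Does the answer depend on where we start counting? And how far does the number differ from level to level?

Here the level is B3LYP-D3(BJ)/def2-SVP in the gas phase, energies are told in electronic energy and a barrier is measured from the separated molecules, save where something else is named. From the separated molecules, the step carries a 1.0 kcal/mol barrier at B3LYP-D3(BJ)/def2-SVP in the gas phase, in electronic energy, above the separated molecules. Now we take the other starting point, and the calculation shows a 15.1 kcal/mol barrier at B3LYP-D3(BJ)/def2-SVP in the gas phase, in electronic energy, above the complex of the two partners. Counted from the complex of the two partners the barrier in electronic energy at B3LYP-D3(BJ)/def2-SVP in the gas phase is 14.1 kcal/mol higher than counted from the separated molecules. Keep basis-set superposition in mind: with a double-zeta basis, partners that sit close use each other's basis functions, so the complex and the saddle point both come out a few kcal/mol too low relative to the separated molecules. Across the whole step we have a -35.5 kcal/mol reaction energy at B3LYP-D3(BJ)/def2-SVP in the gas phase, in electronic energy, between the separate, relaxed molecules of the two sides.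

We keep those geometries and turn to the basis set. Here the step carries an 8.8 kcal/mol barrier at B3LYP-D3(BJ)/def2-TZVP//B3LYP-D3(BJ)/def2-SVP in the gas phase, in electronic energy, above the separated molecules. For the whole step we get a -25.0 kcal/mol reaction energy at B3LYP-D3(BJ)/def2-TZVP//B3LYP-D3(BJ)/def2-SVP in the gas phase, in electronic energy, between the separate, relaxed molecules of the two sides. From B3LYP-D3(BJ)/def2-SVP to B3LYP-D3(BJ)/def2-TZVP//B3LYP-D3(BJ)/def2-SVP the barrier, counted from the separated molecules, rises by 7.8 kcal/mol; both barriers are in electronic energy in the gas phase.

Our last level keeps the basis set of the first and changes the functional. On the same geometries the step carries a 3.5 kcal/mol barrier at ωB97X-D/def2-SVP//B3LYP-D3(BJ)/def2-SVP in the gas phase, in electronic energy, above the separated molecules. For the whole step the calculation has a -42.2 kcal/mol reaction energy at ωB97X-D/def2-SVP//B3LYP-D3(BJ)/def2-SVP in the gas phase, in electronic energy, between the separate, relaxed molecules of the two sides. From B3LYP-D3(BJ)/def2-SVP to ωB97X-D/def2-SVP//B3LYP-D3(BJ)/def2-SVP the barrier, counted from the separated molecules, rises by 2.5 kcal/mol; both barriers are in electronic energy in the gas phase. Outside that comparison, for steps of this kind the more reliable ωB97M-V/def2-TZVP puts the reaction energy about 12 kcal/mol lower than B3LYP-D3(BJ)/def2-TZVP does, which would make it about -37 kcal/mol for this step.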